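Which bonds have to be made and broken in `Cl[C:3]#[N+:7][O-:2].COC(=O)[C:1](C(F)(F)F)=[O:5]>>COC(=O)[C@:1]1(C(F)(F)F)[O:2][N:7]=[C:3](Cl)[O:5]1`?

The step drawn here, read from left to right, is a 1,3-dipolar cycloaddition of a nitrile oxide to a carbonyl group.

Start with the bonds, by their labels: C3-O5 forms and O2-C1 forms. No drawn bond breaks outright. The triple bond C3-N7 drops to a double bond, and the double bond O5-C1 drops to a single bond.

On the left stands `[O-:2][N+:7]#[C:3]Cl`, a nitrile oxide with chlorine on C3, a formal positive charge on N7 and a formal negative charge on O2. Its partner `COC(=O)[C:1](=[O:5])C(F)(F)F` is a carbonyl compound: C1, the carbon of the reacting carbonyl group, carries a trifluoromethyl group and a methyl ester group. On the right stands `COC(=O)[C@:1]1(C(F)(F)F)[O:2][N:7]=[C:3](Cl)[O:5]1`, a neutral five-membered ring of C1, O2, N7, C3 and O5, with two oxygens and one nitrogen among its atoms. O5 now bridges C1 and C3, and O2 bridges C1 and N7. C1 has four different substituents, and the product is drawn with one configuration at that centre.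

Reaction energies are differences between the separate, relaxed molecules of the two sides; one set of geometries, optimised at B3LYP-D3(BJ)/def2-SVP, serves both levels; the comparison is of electronic energies in the gas phase. This step's reaction energy is -42.1 kcal/mol at B3LYP-D3(BJ)/def2-SVP and -37.9 kcal/mol at B3LYP-D3(BJ)/def2-TZVP: the reaction energy shifts by +4.2 kcal/mol. For this class (73 counted steps), the shift has its median at +3.9 kcal/mol; +2.8 kcal/mol to +4.9 kcal/mol holds eight of ten; this step, one of those counted, lies inside that span. For a further step of this class, add 3.9 kcal/mol to its reaction energy at B3LYP-D3(BJ)/def2-SVP to estimate the one at B3LYP-D3(BJ)/def2-TZVP, allowing 1.1 kcal/mol, as far as that span reaches from the median; the margin tells how well the one level can stand in for the other in this class, not how accurate either is. On this step: -42.1 kcal/mol plus 3.9 kcal/mol gives -38.2 kcal/mol; the value computed at B3LYP-D3(BJ)/def2-TZVP is -37.9 kcal/mol; the difference, 0.3 kcal/mol, is inside the margin. This step's reaction energy is better taken from ωB97M-V/def2-TZVP, which on the same geometries gives -50.1 kcal/mol.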